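The question is how high the barrier of `C[C:5]1=[N+:2]([O-:6])CCC1.FC(F)(F)OC[C:9]#[CH:8]>>C[C@:5]12CCC[N:2]1[O:6][CH:8]=[C:9]2COC(F)(F)F` lies, how long its forming bonds are at the transition state and what that transition state looks like. The forecaster thought that C5, N2 and O6 would act as a three-atom dipole, and that the triple bond would act as the two-atom partner. The step drawn here, read from left to right, is a 1,3-dipolar cycloaddition of a nitrone to an alkyne. In the drawn structures, partner A is `C[C:5]1=[N+:2]([O-:6])CCC1`, which bears N2, C5 and O6, and partner B is `[CH:8]#[C:9]COC(F)(F)F`, which bears C8 and C9. C5 carries a methyl group and stands in a five-membered ring with N2, which bears O6. C9 carries the trifluoromethoxymethyl arm, and C8 is the terminal carbon of the triple bond. Two bonds form, C5-C9 and O6-C8, and a new five-membered ring closes through C5, N2, O6, C8 and C9.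

The forecaster reasoned that bringing C5 and C9 together would join the two most substituted atoms, and that this should raise the barrier. It reasoned that the loss of freedom on joining two molecules would add an entropic cost to the free energy. The forecaster judged that these two costs would set the height of the barrier. The forecaster reasoned that the trifluoromethoxy group one carbon from the triple bond would make the alkyne slightly electron poor. It inferred that the two new bonds would develop at comparable rates, with O6-C8 to the terminal carbon a little more advanced. Both forming bonds were expected to be still long at the transition state, with O6-C8 a bit shorter than C5-C9. The forecaster concluded that the transition state would be central, between reactant and product.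

The path runs in one stage, through a saddle point with a single imaginary frequency of 393i cm-1. For the carbon-carbon bond, the optimised structure has C5-C9 at 2.39 Å at the transition state. The forecast of 2.28 Å for C5-C9 turned out 0.11 Å too short, which counts as a hit. At the oxygen end, the calculation has O6-C8 at 1.90 Å. The forecast of 2.14 Å for O6-C8 turned out 0.24 Å too long.

How far have the bonds come? Here charges are IAO charges and bond orders are Wiberg bond orders in the IAO basis, at B3LYP-D3(BJ)/def2-SVP. The saddle point shows a C5-C9 bond order of 0.26 at the transition state and an O6-C8 bond order of 0.43. The saddle point thus has O6-C8 ahead, as forecast, but by more than the guess of comparable rates suggested. Within the partners it shows a C5-N2 bond order of 1.39, a C9-C8 bond order of 2.41 and an N2-O6 bond order of 1.18. The two forming bonds have made 33% of their change in bond order on average. On the overall look of the structure: the blind forecast that the transition state would be central does not hold: the transition state is early. As for charge, partner A has given up 0.16 e of charge at the transition state, and partner B has taken up 0.16 e of charge at the transition state.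

For the energies, unless something else is named, an energy here is a free energy (harmonic, 1 atm) at ωB97M-V/def2-TZVP on geometries from B3LYP-D3(BJ)/def2-SVP in the gas phase and a barrier is counted from the separated molecules. Turning to the frontier orbitals, the gap from the HOMO of partner A to the LUMO of partner B at B3LYP-D3(BJ)/def2-SVP, 5.5 eV, is smaller than the gap from the HOMO of partner B to the LUMO of partner A at B3LYP-D3(BJ)/def2-SVP, 7.8 eV. Bending the partners into their transition-state shapes has a price: the electronic distortion energy of partner B at B3LYP-D3(BJ)/def2-SVP in the gas phase, 16.1 kcal/mol, is larger than that of partner A, 13.3 kcal/mol. Against this stands an electronic interaction energy of -24.7 kcal/mol between the two distorted partners at the transition state at B3LYP-D3(BJ)/def2-SVP in the gas phase. The whole step ends in a -31.8 kcal/mol reaction energy between the separate, relaxed molecules of the two sides, in free energy (harmonic, 1 atm) at ωB97M-V/def2-TZVP//B3LYP-D3(BJ)/def2-SVP in the gas phase. The climb appears first as a barrier that comes to 4.6 kcal/mol above the separated molecules, in electronic energy at B3LYP-D3(BJ)/def2-SVP in the gas phase. Finally the calculation gives a barrier that comes to 24.9 kcal/mol above the separated molecules, in free energy (harmonic, 1 atm) at ωB97M-V/def2-TZVP//B3LYP-D3(BJ)/def2-SVP in the gas phase. The blind forecast of 27.0 kcal/mol for the barrier in free energy (harmonic, 1 atm) above the separated molecules at ωB97M-V/def2-TZVP//B3LYP-D3(BJ)/def2-SVP in the gas phase turned out 2.1 kcal/mol too high.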